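One group is swapped and nothing else: the cation `[CH2:3]=[CH:4][C+]([CH:9]=[CH2:5])c1ccc(OC)cc1` carries a 4-methoxyphenyl group on its central carbon, and the cation `[CH2:3]=[CH:4][C+]([CH:9]=[CH2:5])c1ccoc1` carries a 3-furyl group on that same carbon. The rest of the two cations is identical: the central carbon holds two vinyl arms, C4 with its end C3 and C9 with its end C5. The labelled step runs alike in both, written here for the 4-methoxyphenyl member: `COc1ccc([C+]([CH:4]=[CH2:3])[CH:9]=[CH2:5])cc1>>COc1ccc(C2=[CH:9][CH2:5][CH2:3][CH+:4]2)cc1`. The two ends join, and C3-C5 is the new bond. C3-C4 drops to a single bond, C9-C5 drops to a single bond, and the bond from the central carbon to C9 rises to a double bond. The product `COc1ccc(C2=CCC[CH+]2)cc1` holds a five-membered ring, as does `C1=C(c2ccoc2)[CH+]CC1`.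

Where does the swapped group sit relative to all this? Its carbon is bonded to C4 and C9, next to the atoms of the two bonds that drop to single bonds, and two bonds away from C3 and C5, the atoms that join.

What then has to be known? Does a change at that distance reach the barrier at all, and in which direction? Does it reach the new bond? Does it reach the charge on the atoms that join? Does it reach the end of the step? Each question needs its own number.

The barrier comes first, and energies need a stated footing: energies are given in electronic energy at ωB97M-V/def2-TZVP//B3LYP-D3(BJ)/def2-SVP in the gas phase, unless something else is named, and a barrier is counted from the reactant at its lowest located minimum. For the swap itself, going from the 3-furyl member to the 4-methoxyphenyl member raises the barrier in electronic energy above the reactant at its lowest located minimum at ωB97M-V/def2-TZVP//B3LYP-D3(BJ)/def2-SVP in the gas phase by 2.0 kcal/mol, from 14.3 kcal/mol to 16.3 kcal/mol.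

Is anything at the saddle point different too? Before any bond is judged, the terms need fixing: the bond orders are of Wiberg's kind, in the IAO basis and the charges are IAO charges, at B3LYP-D3(BJ)/def2-SVP. Where on the path do the two saddle points lie? The transition state is central in both members. That is a statement about position; what of the distance itself? The bond to look at is C3-C5. In the calculation, C3-C5 at the transition state of the 4-methoxyphenyl member, 2.07 Å, is shorter than that bond at the transition state of the 3-furyl member, 2.11 Å.

Next, C3 and C5 themselves: does the group on the central carbon shift charge onto them? The two members are about the same in the charge on C3 and the charge on C5, all at the transition state.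

Then the far side of the step. Once the ring is closed, where do the two products stand relative to their cations? The reaction energy in electronic energy between the separate, relaxed molecules of the two sides at ωB97M-V/def2-TZVP//B3LYP-D3(BJ)/def2-SVP in the gas phase for the 3-furyl member, -10.6 kcal/mol, is lower than that for the 4-methoxyphenyl member, -7.0 kcal/mol.

One question remains: how do the two barriers stand at the level used for the geometries? The barrier in electronic energy above the reactant at its lowest located minimum at B3LYP-D3(BJ)/def2-SVP in the gas phase for the 4-methoxyphenyl member, 18.9 kcal/mol, is higher than that for the 3-furyl member, 16.1 kcal/mol.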